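In `COC(=O)OC[C:8](C)=[O+:7][BH3-:3]>>COC(=O)OC[C@H:8](C)[O:7][BH2:3]`, the bond to be made is H3-C8 and the bond to be broken is B3-H3. The step drawn here, read from left to right, is a hydride shift from boron to carbon in the Lewis adduct of a borane and a carbonyl compound. The reactant, `[BH3-:3][O+:7]=[C:8](C)COC(=O)OC`, is one molecule, neutral overall, with two formal charges: O7 carries the positive one and B3 the negative one. B3 bears three hydrogen atoms, H3 among them, and is also bound to O7. The C8-O7 bond is drawn double, and O7 has no partners other than B3 and C8. C8 is the carbonyl carbon of a ketone: beyond O7 it bears a methyl group and a methylene group. The methylene carbon is bound to an oxygen atom of a methyl carbonate group, whose central carbon has one doubly bonded oxygen and a further oxygen with a methyl group on it. The atoms of this carbonate group carry no labels in the reaction, and none of its bonds is among those that change. Neither structure holds a ring. H3 passes between B3 and C8, two atoms that are both bound to O7 and not to each other. The product, `[BH2:3][O:7][C@@H:8](C)COC(=O)OC`, has the new H3-C8 bond, and C8-O7 drops to a single bond. C8 now bears four different groups and is a stereocentre, drawn in one configuration. B3 now bears two hydrogen atoms and O7, and both formal charges are gone. The B3-O7 bond is drawn single on both sides. Geometries from B3LYP-D3(BJ)/def2-SVP; on them electronic energies in the gas phase, barriers from the reactant at its lowest located minimum. Between B3LYP-D3(BJ)/def2-SVP and B3LYP-D3(BJ)/def2-TZVP this step's barrier moves by -1.5 kcal/mol: from 16.6 kcal/mol to 15.1 kcal/mol. Of its class 120 steps are computed alike: for them that move has a median of -0.8 kcal/mol, and eight of ten lie between -1.4 kcal/mol and -0.3 kcal/mol: this step lies under the lower end of that span. A next step of this class computed alike: its barrier at B3LYP-D3(BJ)/def2-SVP plus the class's median, give or take 0.6 kcal/mol, is what to expect at B3LYP-D3(BJ)/def2-TZVP: it held in eight of ten or more of these steps. On this step itself 16.6 kcal/mol with the median added gives 15.8 kcal/mol, 0.7 kcal/mol from the 15.1 kcal/mol at B3LYP-D3(BJ)/def2-TZVP: outside that allowance; with nothing added the two barriers lie 1.5 kcal/mol apart; this step is one of the 120 steps counted.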